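Take the reaction as drawn, `COC(=O)[C@]1(SC)C[C@H:8]2[CH:4]=[N:5][C@@H:1]1[N:3]=[N:9]2>>COC(=O)[C@]1(SC)C[CH:8]=[CH:4][N:5]=[CH:1]1.[N:9]#[N:3]`, and start with what sits where. C1 is a bridgehead with one hydrogen, bonded to N3, to N5 and to the quaternary carbon. That quaternary carbon holds the ester group and the methylthio group. C8 is the other bridgehead, also with one hydrogen, bonded to N9, to C4 and to the methylene carbon. What joins C1 and C8? You can trace three bridges: the azo unit of N3 and N9, the imine unit of N5 and C4, and the two saturated carbons.

Which bonds must go? Two break, C8-N9 and N3-C1, and N3 and N9 leave as dinitrogen. In the remaining ring, C8-C4 rises to a double bond, C1-N5 rises to a double bond and N5-C4 drops to a single bond. The ring of `COC(=O)[C@@]1(SC)C=NC=CC1` has six atoms. The step drawn here, read from left to right, is a retro-Diels-Alder loss of dinitrogen from the bridged adduct of an azine and an alkene or allene.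

What would you predict from the structures alone? The forecaster reasoned that the azo unit would become the triple bond of dinitrogen. It reasoned that sigma bonds would be traded for pi bonds. The forecaster expected the new double bonds to be conjugated with each other and the step to run downhill. For the climb, the forecaster pictured two sigma bonds to nitrogen stretching in synchrony. It judged that the ester and thioether groups would take no electronic part. The forecaster thought that the growing conjugation and the weak carbon-nitrogen bonds next to the azo unit would ease the climb.

Let us fix our terms: unless the sentence names something else, read every energy as electronic energy at ωB97M-V/def2-TZVP on geometries from B3LYP-D3(BJ)/def2-SVP in the gas phase and every barrier as measured from the reactant at its lowest located minimum. How high is the climb? The saddle point carries a barrier of 11.8 kcal/mol in electronic energy above the reactant at its lowest located minimum at ωB97M-V/def2-TZVP//B3LYP-D3(BJ)/def2-SVP in the gas phase. The blind forecast of 29.0 kcal/mol for the barrier in electronic energy above the reactant at its lowest located minimum at ωB97M-V/def2-TZVP//B3LYP-D3(BJ)/def2-SVP in the gas phase was 17.2 kcal/mol too high.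

What happens when you change the method for the energy and keep the structures? Keeping the structures of the saddle point and of the minima on both sides as B3LYP-D3(BJ)/def2-SVP gave them, the barrier in electronic energy above the reactant at its lowest located minimum in the gas phase is 8.6 kcal/mol at B3LYP-D3(BJ)/def2-SVP, 7.9 kcal/mol at B3LYP-D3(BJ)/6-31G(d), 7.2 kcal/mol at B3LYP-D3(BJ)/def2-TZVP, 11.9 kcal/mol at ωB97X-D/6-311+G(d,p) and 11.8 kcal/mol at ωB97M-V/def2-TZVP. Now take the alternatives one at a time. For the first, set against B3LYP-D3(BJ)/def2-SVP, B3LYP-D3(BJ)/6-31G(d)//B3LYP-D3(BJ)/def2-SVP moves the barrier, counted from the reactant at its lowest located minimum, by 0.7 kcal/mol: the two values count as about the same; both barriers are in electronic energy in the gas phase. For the second, set against B3LYP-D3(BJ)/def2-SVP, B3LYP-D3(BJ)/def2-TZVP//B3LYP-D3(BJ)/def2-SVP lowers the barrier, counted from the reactant at its lowest located minimum, by 1.4 kcal/mol; both barriers are in electronic energy in the gas phase. For the third, set against B3LYP-D3(BJ)/def2-SVP, ωB97X-D/6-311+G(d,p)//B3LYP-D3(BJ)/def2-SVP raises the barrier, counted from the reactant at its lowest located minimum, by 3.3 kcal/mol; both barriers are in electronic energy in the gas phase.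

Where does the step lead? The step has a reaction energy that comes to -38.4 kcal/mol in electronic energy between the minima at the two ends of the path at ωB97M-V/def2-TZVP//B3LYP-D3(BJ)/def2-SVP in the gas phase. It also has a reaction energy that comes to -37.1 kcal/mol in electronic energy between the minima at the two ends of the path at B3LYP-D3(BJ)/def2-SVP in the gas phase. Full separation brings a reaction energy that comes to -34.8 kcal/mol in electronic energy between the separate, relaxed molecules of the two sides at ωB97M-V/def2-TZVP//B3LYP-D3(BJ)/def2-SVP in the gas phase. The blind forecast of -55.0 kcal/mol for the reaction energy in electronic energy between the separate, relaxed molecules of the two sides at ωB97M-V/def2-TZVP//B3LYP-D3(BJ)/def2-SVP in the gas phase was 20.2 kcal/mol too low.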